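The bonds that have to be broken in `C[CH:3]1[C:7](=O)[CH2:4][C:2]1=O>>C[CH:3]=[C:7]=O.O=[C:2]=[CH2:4]` are C3-C2 and C4-C7. The steps of one class all share one pattern of changing bonds between the same elements; in this step two carbon-carbon bonds break and two carbon-carbon single bonds become double bonds; the members are steps that start from one molecule, taken from two public data sets and computed anew. For the class it counts which bonds change and which of them share an atom, nothing else in the molecule; no member has more than 10 non-hydrogen atoms. The reactant `C[CH:3]1[C:7](=O)[CH2:4][C:2]1=O` is a cyclobutanedione, a carbocycle of four atoms whose ring runs from C3 to C7, on to C4, on to C2 and back to C3. C7 and C2 are the two carbonyl carbons, each double-bonded to an oxygen, and they stand opposite each other across the ring. C3 bears a methyl group and one hydrogen, the sole carbon substituent on the ring. C4 is a methylene carbon with two hydrogens. All four ring bonds appear among the changes. C3-C2 and C4-C7 share no atom. At the saddle point the reacting atoms form a ring of four atoms. One molecule gives two. C3-C7 rises to a double bond in `C[CH:3]=[C:7]=O`, a methylketene, and C7 now bears two double bonds, one to C3 and one to oxygen. C4-C2 rises to a double bond in `[CH2:4]=[C:2]=O`, the parent ketene, where C2 likewise bears two double bonds and C4 is a methylene end. Geometries from B3LYP-D3(BJ)/def2-SVP; on them electronic energies in the gas phase, barriers from the minimum at the reactant end of the path. 42.3 kcal/mol at M06-2X/def2-TZVP, 44.7 kcal/mol at ωB97M-V/def2-TZVP: this step's barrier moves by +2.4 kcal/mol between the two. In its class, 67 steps computed alike, the same change comes to +2.1 kcal/mol in the median and to between -0.6 kcal/mol and +3.0 kcal/mol in eight of ten: this step lies inside that span. The class moves by +2.1 kcal/mol in the median, by less than its allowance; on a single step the median may help or not; for a next step computed alike expect the barrier at ωB97M-V/def2-TZVP within 2.7 kcal/mol of its barrier at M06-2X/def2-TZVP plus the class's median: of the steps counted, eight of ten or more bear that out. With nothing added this step's barriers at M06-2X/def2-TZVP and at ωB97M-V/def2-TZVP lie 2.4 kcal/mol apart; adding the median gives 44.4 kcal/mol and leaves 0.3 kcal/mol: within the allowance. This step belongs to the 67 steps counted.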